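The forecaster thought that an unactivated aldehyde would be a poor partner for a simple diene. Let us put the step on the board exactly as drawn: `Cl[C:5]([CH:9]=[CH2:8])=[CH2:2].c1cc(C[CH:6]=[O:3])co1>>Cl[C:5]1=[CH:9][CH2:8][O:3][C@H:6](Cc2ccoc2)[CH2:2]1`. The step drawn here, read from left to right, is a hetero-Diels-Alder reaction of a diene with a heterodienophile. Partner A is `[CH2:8]=[CH:9][C:5](=[CH2:2])Cl`, which bears C2, C5, C8 and C9, and partner B is `[O:3]=[CH:6]Cc1ccoc1`, which bears O3 and C6.

We read the drawing slowly, atom by atom. Two bonds form, C2-C6 and C8-O3, and a six-membered ring closes through C2, C5, C9, C8, O3 and C6. C2-C5 and C9-C8 drop to single bonds, C5-C9 rises to a double bond, and C6-O3 drops to a single bond. C5 keeps its chlorine and C6 keeps its side chain.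

Now we go back to the forecaster's line of thought. It reasoned that the chlorine on C5 would do little for the reactivity of partner A. It thought that the alkyl chain on C6 would make the carbonyl slightly less electrophilic. The forecaster concluded that the barrier would rest mainly on the reluctance of the carbonyl to add.

Next come the distances that the forecaster expected. The forecaster reasoned that C6 would be the electrophilic end and that C2 would be the more nucleophilic terminus. It expected C2-C6 to be the shorter of the two forming bonds at the transition state. It reasoned that the oxygen lone pair would engage late, and that C8-O3 would stand at a longer distance. The forecaster judged that the transition state would lie in the central region of the path.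

Now we turn to the calculation, and we begin with geometry. The search ends at a saddle point with a single imaginary frequency of 566i cm-1. We take the contact between the two carbons to begin with, where the optimised structure has C2-C6 at 2.01 Å at the transition state. The forecast of 2.05 Å for C2-C6 proved 0.04 Å too long, which counts as a hit. Now we move across the board to the contact with oxygen, and there we read C8-O3 at 2.08 Å. The forecast of 2.30 Å for C8-O3 proved 0.22 Å too long. Down the path, the finished ring has C2-C6 at 1.53 Å at the product end of the path and C8-O3 at 1.41 Å. We can also watch the motion at the saddle point: C2-C6 makes up 70% of the stretching of the two forming bonds in the imaginary mode, and C8-O3 makes up 30% of the stretching of the two forming bonds in the imaginary mode.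

Distances alone leave open how much bonding is there, so we want a measure of it. The charges are IAO charges and the bond orders are of Wiberg's kind, in the IAO basis, at B3LYP-D3(BJ)/def2-SVP. The two new contacts carry a bond order of 0.48 for C2-C6 at the transition state and a bond order of 0.33 for C8-O3. In the four-carbon frame we find a bond order of 1.37 for C5-C9, a bond order of 1.39 for C2-C5 and a bond order of 1.51 for C9-C8. The carbonyl stands at a bond order of 1.44 for C6-O3. Measured against the two ends of the path, C2-C6 stands at 49% of its change in bond order, and C8-O3 stands at 34% of its change in bond order. The two forming bonds have made 41% of their change in bond order on average. The blind forecast that the transition state would be central holds: the transition state is central.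

Let us look at the charge between the molecules while we are here: partner A has given up 0.20 e of charge at the transition state, and partner B has taken up 0.20 e of charge at the transition state.

That leaves the energies, and we fix the convention on the board. Unless something else is named, an energy here is an electronic energy at ωB97M-V/def2-TZVP on geometries from B3LYP-D3(BJ)/def2-SVP in the gas phase and a barrier is counted from the separated molecules. The whole step ends at a reaction energy of -29.1 kcal/mol in electronic energy between the separate, relaxed molecules of the two sides at ωB97M-V/def2-TZVP//B3LYP-D3(BJ)/def2-SVP in the gas phase. Now we take the saddle point apart into its two molecules and the contact between them. The 25.6 kcal/mol of electronic energy to distort partner A, the 15.7 kcal/mol of electronic energy to distort partner B and the electronic interaction energy of -22.6 kcal/mol between them add up to the barrier of 18.7 kcal/mol in electronic energy above the separated molecules at B3LYP-D3(BJ)/def2-SVP in the gas phase. Last on the board goes the climb itself, and the calculation arrives at a 23.9 kcal/mol barrier in electronic energy above the separated molecules at ωB97M-V/def2-TZVP//B3LYP-D3(BJ)/def2-SVP in the gas phase. The blind forecast of 28.0 kcal/mol for the barrier in electronic energy above the separated molecules at ωB97M-V/def2-TZVP//B3LYP-D3(BJ)/def2-SVP in the gas phase proved 4.1 kcal/mol too high.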